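`CC(=O)[N-:9][N+:1](C)=[CH2:6].CC(C)[C:8]#[CH:3]>>CC(=O)[N:9]1[N:1](C)[CH2:6][C:8](C(C)C)=[CH:3]1`

`CC(=O)[N-:9][N+:1](C)=[CH2:6].c1cncc([C:8]#[CH:3])c1>>CC(=O)[N:9]1[N:1](C)[CH2:6][C:8](c2cccnc2)=[CH:3]1`

The two reactions drawn here belong to one class: read from left to right, each is a 1,3-dipolar cycloaddition of an azomethine imine to an alkyne.

The isopropyl member and the 3-pyridyl member share one partner, the azomethine imine. It is a chain of three atoms: C6, a methylene end, is double-bonded to N1, which carries a methyl group and the formal plus charge, and N1 is joined to N9, which carries the formal minus charge and an acetyl group. The other partner in each reaction is a terminal alkyne. C3 is its end carbon, with one hydrogen, and C8 is its inner carbon.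

The bond work is the same in both reactions. Two new bonds form, C6-C8 and N9-C3. C6-N1 drops to a single bond, and C8-C3 drops to a double bond. No bond breaks outright, and the link between the two nitrogens stays in place.

The one group that changes stands on C8, an atom that gains a bond. In the isopropyl member it is an isopropyl group, joined through its central carbon. In the 3-pyridyl member it is a 3-pyridyl group, a six-membered ring with one nitrogen, joined through a ring carbon.

Each product is a neutral five-membered ring with two adjacent nitrogens. In it, C8 carries the varied group and is double-bonded to C3, which is bonded to N9. The acetyl group stays on N9 and the methyl group on N1.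

For either member a barrier is the height above the separated molecules; the kind of energy and the medium stay the same throughout: electronic energy, in the gas phase; gaps of 1.0 kcal/mol or less are left uncalled; the energies at both levels rest on the geometries optimised at B3LYP-D3(BJ)/def2-SVP.

The barriers at B3LYP/def2-SVP are 16.9 kcal/mol for the isopropyl member and 15.8 kcal/mol for the 3-pyridyl member; the gap is 1.1 kcal/mol, and the lower barrier is the 3-pyridyl member's.

For the isopropyl member the barrier at B3LYP-D3(BJ)/def2-SVP is 8.7 kcal/mol, for the 3-pyridyl member it is 7.7 kcal/mol, a gap of 1.0 kcal/mol: too close to call.

The change from B3LYP/def2-SVP to B3LYP-D3(BJ)/def2-SVP moves the isopropyl member's barrier by -8.2 kcal/mol and the 3-pyridyl member's by -8.1 kcal/mol; with its sign, as the 3-pyridyl member's barrier less the isopropyl member's, the gap reads -1.1 kcal/mol and then -1.0 kcal/mol: a move of 0.1 kcal/mol.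

Taking the counted pairs of the class together, 147 pairs of 168 reactions, the median size of a barrier's move is 8.2 kcal/mol, that of a gap's move 0.5 kcal/mol; 0.9 kcal/mol or less is the move of eight gaps in ten; of the 104 pairs with a called gap at B3LYP/def2-SVP the order is the same at B3LYP-D3(BJ)/def2-SVP for 94, the other way round for none and too close to call for 10; the class's count takes in this pair too.

Should a further pair of this class come up, what the gap is at B3LYP/def2-SVP serves as the estimate at B3LYP-D3(BJ)/def2-SVP, and eight of ten stay within 0.9 kcal/mol of that; the barriers themselves move at least twice as far: 8.2 kcal/mol in the median against 0.5 kcal/mol; these numbers are on the change of level alone, not on how true either level is.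

This pair's own move of the gap, 0.1 kcal/mol, lies within the 0.9 kcal/mol that covers eight cases of ten; and the order that is called at B3LYP/def2-SVP cannot be called at B3LYP-D3(BJ)/def2-SVP.

How often such an estimate holds was counted on some computed cases of the class; for further cases it may hold less often.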